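`c1ccc([C:6](/[CH:5]=[CH:9]\[CH3:7])=[O:8])cc1`

Start with what is drawn and trust nothing else. C6 carries a phenyl ring and a double bond to O8, and its other neighbour is C5. C5 is double-bonded to C9, and C9 bears C7, a methyl group that holds H7. The step as drawn: `c1ccc([C:6](/[CH:5]=[CH:9]\[CH3:7])=[O:8])cc1>>c1ccc(/[C:6](=[CH:5]/[CH:9]=[CH2:7])[OH:8])cc1`. Read from the two sides, H7-O8 forms and H7-C7 breaks, while C9-C5 drops to a single bond, C7-C9 rises to a double bond, C5-C6 rises to a double bond and C6-O8 drops to a single bond.

As drawn, from left to right, this step is a [1,5] sigmatropic shift of hydrogen from a methyl group, cis to the carbonyl group, to the oxygen of an enone or enal, giving a dienol.

What should a reader expect from these structures alone? The forecaster reasoned that this shift would be pericyclic and concerted, with a single transition state and a path in one stage. It expected H7 to sit between C7 and O8 at the saddle, with neither bond in the lead. The forecaster argued that turning a ketone into an enol would be an uphill step, and that this would place the saddle late. It judged that the oxygen would not repay the lost carbonyl stabilization, and it inferred its estimate of the barrier from that.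

Each of those claims now faces the calculation. Unless something else is named, barriers are counted from the minimum at the reactant end of the path and given in electronic energy, in the gas phase, at B3LYP-D3(BJ)/def2-SVP; the bond orders are of Wiberg's kind, in the IAO basis.

How many stages does the path have? The blind forecast that the path would run in one stage holds: the path runs in one stage.

How close has H7 come to O8 on the climb? At 23% of the stretch of the path in which the bonds change, the electronic energy at B3LYP-D3(BJ)/def2-SVP in the gas phase is 17.7 kcal/mol above the minimum at the reactant end of the path, with H7-O8 at 1.56 Å (bond order 0.14), H7-C7 at 1.15 Å (0.76).

Where along that stretch does the saddle lie? The transition state comes at 42% of the stretch of the path in which the bonds change.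

How far have H7-C7 and H7-O8 moved there? The blind forecast that the transition state would be late does not hold: at the transition state the two forming and breaking bonds stand, on average, at 53% of their change in bond order; under 40% counts as early and over 60% as late, so it is central; the per cent of the stretch measures something else, the place on the way.

What is the sequence of the two bond changes? At the transition state, H7-C7 and H7-O8 are about equally far along. H7-C7 is half changed at 40% of the stretch of the path in which the bonds change, and H7-O8 is half changed at 42% of that stretch. The blind forecast that the two bonds would change together along the path is left without a verdict here.

How high is the barrier? Computed, it comes out as a 30.4 kcal/mol barrier at ωB97M-V/def2-TZVP//B3LYP-D3(BJ)/def2-SVP in the gas phase, in electronic energy, above the minimum at the reactant end of the path. Beside it stands a 27.2 kcal/mol barrier at B3LYP-D3(BJ)/def2-SVP in the gas phase, in electronic energy, above the minimum at the reactant end of the path. The blind forecast of 37.0 kcal/mol for the barrier in electronic energy above the minimum at the reactant end of the path at B3LYP-D3(BJ)/def2-SVP in the gas phase lies 9.8 kcal/mol over the calculated value.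

How much is left of H7-C7? At 77% of the stretch of the path in which the bonds change, the electronic energy at B3LYP-D3(BJ)/def2-SVP in the gas phase is 16.6 kcal/mol above the minimum at the reactant end of the path, with H7-O8 at 0.99 Å (bond order 0.74), H7-C7 at 1.76 Å (0.10). The path goes on beyond the point at 77% of that stretch: the energy there is still 6.5 kcal/mol above the minimum at the product end of the path. Computed overall, the step has a 10.1 kcal/mol reaction energy at B3LYP-D3(BJ)/def2-SVP in the gas phase, in electronic energy, between the minima at the two ends of the path.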